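The bonds that have to break in `COC(=O)[c:9]1[n:7][n:3][n:2](-c2cccc(C#N)c2)[n:4]1>>COC(=O)[C:9]#[N+:4][N-:2]c1cccc(C#N)c1.[N:7]#[N:3]` are C9-N7 and N2-N3. The drawing joins no new pair of atoms on the right-hand side. The step drawn here, read from left to right, is a loss of dinitrogen from a 2-substituted tetrazole to a nitrile imine. The reactant, `COC(=O)[c:9]1[n:7][n:3][n:2](-c2cccc(C#N)c2)[n:4]1`, is built on a ring of five atoms, four nitrogens and one carbon, and as drawn it carries no formal charge. The ring carbon is C9, and its two ring neighbours are N7 and N4. From N7 the ring runs on through N3 and N2 to reach N4. C9 carries the methyl ester group, attached through the carbonyl carbon of that ester. N2 carries a phenyl ring, and that phenyl ring has a cyano group at the meta position. N3, N4 and N7 carry no substituent. Cutting C9-N7 and N2-N3 lifts N7 and N3 out of the ring as one unit. These two atoms make up the small product, dinitrogen, `[N:7]#[N:3]`, where N3-N7 is drawn as a triple bond. The other product, `COC(=O)[C:9]#[N+:4][N-:2]c1cccc(C#N)c1`, is an open chain holding the three remaining ring atoms, with N4 standing between C9 and N2. C9-N4 is drawn there as a triple bond. N4 bears a formal positive charge and N2 a formal negative charge. These two charges cancel, and the chain as a whole is neutral. C9 now has two neighbours, the ester carbonyl carbon and N4. A reaction energy is the difference between the separate, relaxed molecules of the two sides; one set of geometries, optimised at B3LYP-D3(BJ)/def2-SVP, serves both levels; the comparison is of electronic energies in the gas phase. From B3LYP/def2-SVP to B3LYP-D3(BJ)/def2-SVP this step's reaction energy goes from 12.6 kcal/mol to 16.4 kcal/mol; that is a shift of +3.8 kcal/mol. Among the 274 steps counted for this class, the shift has its median at +3.6 kcal/mol; +2.9 kcal/mol to +4.3 kcal/mol holds eight of ten; this step is among those counted and lies inside that span. As to a further step of the class, add 3.6 kcal/mol to the value at B3LYP/def2-SVP, and the result estimates that step's reaction energy at B3LYP-D3(BJ)/def2-SVP, usually to within 0.7 kcal/mol, as far as that span reaches from the median; that margin is on the change of level alone. This step by the rule: 12.6 kcal/mol plus 3.6 kcal/mol comes to 16.2 kcal/mol; the calculation at B3LYP-D3(BJ)/def2-SVP has 16.4 kcal/mol; the difference, 0.2 kcal/mol, is inside the margin.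

How often such an estimate holds was counted on some computed cases of the class; for further cases it may hold less often.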